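`O=[C:1]1[NH:2]C[C@@H:6]1O`

Let us draw the ring of atoms in which the bonds change: C1, N2, C6 and H6, a ring of four reacting atoms at the saddle point. We start from `O=[C:1]1[NH:2]C[C@@H:6]1O`. In this molecule the carbonyl carbon C1 is bonded to the nitrogen N2 and to C6, and C6 carries the hydroxyl group and H6. A methylene group links N2 back to C6, so the drawn reactant is a ring of four atoms with an amide inside it.

Now we look at the other side of the board, at `O=[CH:1][C@:6]1(O)C[NH:2]1`. Here N2-C1 breaks and C6-N2 forms, so the nitrogen changes its partner from the carbonyl carbon to the carbinol carbon. In the same step C6-H6 breaks and C1-H6 forms, which leaves C1 as an aldehyde carbon outside the ring. What remains is a ring of three atoms, made of N2, the methylene carbon and C6, with the hydroxyl group and the formyl group both on C6. Two bonds break and two bonds form, and nitrogen and hydrogen trade places across the C1 and C6 pair.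

The saddle point and the minima on both sides of it come from optimisation at B3LYP-D3(BJ)/def2-SVP; every other level we write down is a single point on those geometries. Before any energy goes on the board we fix our convention: what follows is electronic energy at B3LYP-D3(BJ)/def2-SVP in the gas phase wherever nothing else is named, with each barrier counted from the minimum at the reactant end of the path.

What do we want to know? How high is the barrier for this exchange, and how does the number differ when we go from the level of the geometries to each of the others?

We take the shifts before the barriers themselves. We begin by leaving out the dispersion term: at B3LYP-D3(BJ)/def2-SVP, in electronic energy, the D3(BJ) dispersion term moves the barrier, counted from the minimum at the reactant end of the path, by 0.1 kcal/mol, which counts as about the same. Next we go to the second level on our list, where set against B3LYP-D3(BJ)/def2-SVP, M06-2X/def2-TZVP//B3LYP-D3(BJ)/def2-SVP moves the barrier, counted from the minimum at the reactant end of the path, by 0.8 kcal/mol, which counts as about the same, both in electronic energy in the gas phase. For the last level the calculation says that set against B3LYP-D3(BJ)/def2-SVP, ωB97M-V/def2-TZVP//B3LYP-D3(BJ)/def2-SVP moves the barrier, counted from the minimum at the reactant end of the path, by 0.4 kcal/mol, which counts as about the same, both in electronic energy in the gas phase.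

Now we write the barriers under one another, in the same order of levels. The level of the geometries yields a barrier of 77.0 kcal/mol in electronic energy above the minimum at the reactant end of the path at B3LYP-D3(BJ)/def2-SVP in the gas phase. With the dispersion term left out we obtain a barrier of 77.1 kcal/mol in electronic energy above the minimum at the reactant end of the path at B3LYP/def2-SVP//B3LYP-D3(BJ)/def2-SVP in the gas phase. The next line on the board is a barrier of 77.8 kcal/mol in electronic energy above the minimum at the reactant end of the path at M06-2X/def2-TZVP//B3LYP-D3(BJ)/def2-SVP in the gas phase. The column ends with a barrier of 76.6 kcal/mol in electronic energy above the minimum at the reactant end of the path at ωB97M-V/def2-TZVP//B3LYP-D3(BJ)/def2-SVP in the gas phase.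

The reaction energies get their own corner of the board. Between the lactam and the aldehyde the computed result is a reaction energy in electronic energy between the minima at the two ends of the path at B3LYP-D3(BJ)/def2-SVP in the gas phase that comes to 22.6 kcal/mol. Beneath it we write a reaction energy in electronic energy between the minima at the two ends of the path at B3LYP/def2-SVP//B3LYP-D3(BJ)/def2-SVP in the gas phase that comes to 22.6 kcal/mol. Then comes a reaction energy in electronic energy between the minima at the two ends of the path at M06-2X/def2-TZVP//B3LYP-D3(BJ)/def2-SVP in the gas phase that comes to 18.6 kcal/mol. The final entry is a reaction energy in electronic energy between the minima at the two ends of the path at ωB97M-V/def2-TZVP//B3LYP-D3(BJ)/def2-SVP in the gas phase that comes to 21.2 kcal/mol.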